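`CO[B:5](OC)[CH2:8]/[CH:1]=[CH:6]/Cl.c1csc([CH:4]=[O:9])c1`

The six reacting atoms B5, C8, C1, C6, C4 and O9 form the ring in which the bonds change, and the step as drawn is `CO[B:5](OC)[CH2:8]/[CH:1]=[CH:6]/Cl.c1csc([CH:4]=[O:9])c1>>CO[B:5](OC)[O:9][C@H:4](c1cccs1)[C@H:6](Cl)[CH:1]=[CH2:8]`. As drawn, from left to right, this step is an allylboration of an aldehyde. The boron partner, `CO[B:5](OC)[CH2:8]/[CH:1]=[CH:6]/Cl`, is a dimethyl boronic ester: two methoxy groups sit on B5, and the methylene carbon C8 ties B5 to the C1-C6 double bond. C6, at the other end of that chain, bears a chlorine, drawn trans to C8 across the C1-C6 double bond. The second partner, `c1csc([CH:4]=[O:9])c1`, is an aldehyde of thiophene: its carbonyl carbon C4 hangs on the ring carbon next to sulfur, and O9 is the carbonyl oxygen. The product side holds `CO[B:5](OC)[O:9][C@H:4](c1cccs1)[C@H:6](Cl)[CH:1]=[CH2:8]`, a borate ester. Two bonds form. The new bond C6-C4 joins the carbon frameworks of the two partners, and the new bond B5-O9 ties the carbonyl oxygen to boron. One bond breaks: C8-B5 is lost, and C8 no longer carries boron. The double bond of the chain changes place: C1-C6 drops to a single bond, and C1-C8 rises to a double bond, which makes C8 the end of a vinyl group. O9-C4 drops to a single bond. C4 and C6 are both drawn as stereocentres in the product: C4 bears the thiophene ring and O9, and C6 bears the chlorine and C1.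

Energies, geometries and harmonic frequencies alike come from B3LYP-D3(BJ)/def2-SVP, gas phase; in this class two molecules become one; for both reaction energies the reactant side's energy is taken off the product side's: a difference between the separate, relaxed molecules of the two sides; each species counts as an ideal gas at 1 atm, 298.15 K. In electronic energy the reaction energy is -41.0 kcal/mol, in free energy -24.9 kcal/mol: this step's correction comes to +16.1 kcal/mol. The entropy term alone comes to +13.3 kcal/mol: the product is one molecule where two moved and turned freely, and that motion is now vibration; zero-point energy and thermal enthalpy make up the other +2.8 kcal/mol of the correction. Across all classes, over 22,021 computed steps in which two molecules become one (none larger than 28 non-hydrogen atoms), the corrections have their median at +18.1 kcal/mol; +16.1 kcal/mol to +19.7 kcal/mol holds four in five; a step of an unknown class can go by this: add 18.1 kcal/mol to its electronic reaction energy, give or take 2.0 kcal/mol. The margin is too narrow for some kinds of joining, though, whose correction is only about 15 kcal/mol. Among 98 counted steps of this class the median correction is +16.9 kcal/mol; +15.9 kcal/mol to +18.5 kcal/mol holds four in five; this step lies inside that range. With the class known, add 16.9 kcal/mol to a further step's electronic reaction energy to get the one in free energy, with a margin of 1.6 kcal/mol (how far that range reaches from its median); what the margin covers is the correction's spread, not the error of a reaction energy. On this step, by the count of molecules alone, -41.0 kcal/mol plus 18.1 kcal/mol gives -22.9 kcal/mol, 2.0 kcal/mol from the computed -24.9 kcal/mol: inside the count's margin of 2.0 kcal/mol. Worked with the class's median, -41.0 kcal/mol plus 16.9 kcal/mol comes to -24.1 kcal/mol, 0.8 kcal/mol from the computed -24.9 kcal/mol, inside the class's margin of 1.6 kcal/mol; here the class's rule comes nearer.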